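`C=C(C)[N:6](N)[O:4][CH:7]=C`

Exam question: how far apart do the barriers of this step lie at two levels of theory, does the step go with its class, and what is to be allowed for on a next step of the class? On N6 of the reactant `C=C(C)[N:6](N)[O:4][CH:7]=C` sit an amino group, an isopropenyl group and O4; the isopropenyl group is attached through a carbon that carries a methyl group and a double bond to a methylene end. O4 has C7 as its other neighbour, and C7 is the inner carbon of a vinyl group, with one hydrogen and a double bond to a methylene end. The step leads to `C=C(C)[N+:6](N)([O-:4])[CH:7]=C`. The steps of one class all share one pattern of changing bonds between the same elements; in this step a carbon-nitrogen bond forms and a carbon-oxygen bond breaks; the members are steps that start from one molecule, taken from two public data sets and computed anew. Membership goes by the changing bonds and by which of them share an atom, not by what else the molecule bears; the largest member has 10 non-hydrogen atoms. In the reactant N6 has three neighbours, O4 has two, and neither carries a formal charge. C7-O4 breaks and N6-C7 forms in the same step, so the vinyl group passes from oxygen to nitrogen and stays attached through C7. In the product N6 has four neighbours and bears a formal positive charge, while O4 is bound to N6 alone and bears a formal negative charge. The geometries come from B3LYP-D3(BJ)/def2-SVP; the barriers, electronic energies in the gas phase, count from the minimum at the reactant end of the path. Between M06-2X/def2-TZVP and ωB97M-V/def2-TZVP this step's barrier moves by -0.6 kcal/mol: from 51.2 kcal/mol to 50.6 kcal/mol. The 120 steps of its class computed alike show -2.3 kcal/mol in the median for that change, eight of ten between -3.1 kcal/mol and -0.2 kcal/mol: this step lies inside that span. What carries over to a next step computed alike is the barrier at M06-2X/def2-TZVP plus the class's median, with an allowance of 2.1 kcal/mol, as an estimate of the barrier at ωB97M-V/def2-TZVP: the sum lay that near in eight of ten or more of the steps counted. With nothing added this step's barrier at M06-2X/def2-TZVP lies 0.6 kcal/mol from the one at ωB97M-V/def2-TZVP; the class's median brings it to 48.9 kcal/mol, which is 1.7 kcal/mol off: within the allowance; on this step the median added makes the miss larger, not smaller. This step belongs to the 120 steps counted.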